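`C[C:7](=[O:4])/[CH:3]=[CH:6]\[O:1][CH:9]=O>>C/[C:7]([O:4][CH:9]=O)=[CH:3]/[CH:6]=[O:1]`

`C[C:7](=[O:4])/[CH:3]=[CH:6]\[O:1][C:9](=O)C1OCCO1>>C/[C:7]([O:4][C:9](=O)C1OCCO1)=[CH:3]/[CH:6]=[O:1]`

One class holds both reactions shown: taken from left to right as drawn, either one is a 1,5-shift of an acyl group between the two oxygens of an enol ester of a 1,3-dicarbonyl compound.

The hydrogen member and the 1,3-dioxolan-2-yl member share six labelled atoms, and in both the methyl group stays on C7 and C9 keeps its carbonyl oxygen. On the left-hand side of each reaction, C7 is a ketone carbon bearing O4 as its carbonyl oxygen and bonded to C3; a carbon-carbon double bond joins C3 to C6; C6 bears O1, and O1 bears the acyl carbon C9, in an enol ester. On the right-hand side, O4 is the ester oxygen between C7 and C9, and C6 is an aldehyde carbon with O1 as its carbonyl oxygen. In both reactions O4-C9 forms and O1-C9 breaks. C7-C3 rises to a double bond and C6-O1 rises to a double bond, while O4-C7 drops to a single bond and C3-C6 drops to a single bond. The one group changed is the substituent on C9: a hydrogen atom in the hydrogen member, a 1,3-dioxolan-2-yl ring in the 1,3-dioxolan-2-yl member. On each side this group sits directly on C9, an atom whose bonds change: C9 is bonded to O1 on the left-hand side and to O4 on the right-hand side. In the 1,3-dioxolan-2-yl member one ring carbon is bonded to C9, and the two ring oxygens and two methylene carbons lie further off.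

The same structures, optimised at B3LYP-D3(BJ)/def2-SVP, are used for both kinds of energy, and the harmonic frequencies come from that level; a reaction energy is, for both members, the difference between the reactant and the product, each at its lowest located minimum, left-hand side subtracted from right-hand side; reaction energies are ranked with their signs, the more negative being the lower, and not ranked at 1.0 kcal/mol or less apart; the four reaction energies are computed at B3LYP-D3(BJ)/def2-SVP for the gas phase; free energy is meant at 298.15 K, with each molecule as an ideal gas at 1 atm.

In electronic energy, 2.7 kcal/mol is computed as the reaction energy of the hydrogen member, 4.5 kcal/mol as that of the 1,3-dioxolan-2-yl member: a difference of 1.8 kcal/mol, and the hydrogen member lies lower.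

Taken in free energy, the reaction energy is 2.3 kcal/mol in the hydrogen member's case and 5.2 kcal/mol in the 1,3-dioxolan-2-yl member's; the hydrogen member's reaction energy is the lower of the two, by 2.9 kcal/mol.

The difference, the 1,3-dioxolan-2-yl member's reaction energy less the hydrogen member's, is what a formal exchange would cost or give: the 1,3-dioxolan-2-yl member's reaction forwards together with the hydrogen member's backwards.

The hydrogen member's reaction energy shifts by -0.4 kcal/mol between electronic energy and free energy; the 1,3-dioxolan-2-yl member's shifts by +0.7 kcal/mol; the difference was +1.8 kcal/mol and becomes +2.9 kcal/mol: a change of 1.1 kcal/mol.

For this class the count runs over 294 pairs, which draw on 224 reactions: the median sizes are 0.4 kcal/mol for the shift of a reaction energy and 0.4 kcal/mol for the change of a difference; in eight pairs out of ten the change stays at 0.8 kcal/mol or less; of 76 pairs with a lower member in electronic energy, that member is still the lower in free energy in 54, the other one in none, and the call is too close in 22; this pair is part of that count.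

For a pair of the class that was not counted, estimate the difference in free energy by the one in electronic energy; eight times out of ten the two lie within 0.8 kcal/mol; of the 76 ranked pairs the ranking survives in 54; for a single reaction energy the median shift, 0.4 kcal/mol, is not above the 0.4 kcal/mol by which a difference changes; the counts compare one setting with the other and give no verdict on the harmonic treatment.

For this pair the rule is off by 1.1 kcal/mol, a miss outside the 0.8 kcal/mol that covers eight pairs in ten; the ranking is the same both times: the hydrogen member lies lower in electronic energy and in free energy.

How often such an estimate holds was counted on some computed cases of the class; for further cases it may hold less often.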